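`C=[N+:4]1[C@@H:5](O)[C@:9]2(N)[CH-:8][C@H:3]12>>C=[N:4]/[CH:3]=[CH:8]/[C:9](N)=[CH:5]/O`

Which of the two ring bonds that break has come furthest in its change of bond order at the transition state: the bond between the iminium nitrogen and the hydroxyl-bearing carbon, or the bond shared by the two fused rings?

As drawn, the reactant is a fused bicycle: a four-membered ring that holds an iminium nitrogen with an exocyclic methylene group, joined to a three-membered ring that holds a carbanion centre. The product is an open chain with an imine, an amino group and an enol end. C9-C3 breaks and C5-N4 breaks.

Bond by bond, the Wiberg order (IAO basis, at B3LYP-D3(BJ)/def2-SVP) at the reactant end of the path, then at the transition state, then at the product end: C9-C3 0.82, 0.76, 0.01; C5-N4 0.89, 0.41, 0.00; C3-C8 1.02, 1.04, 1.73; C9-C5 0.91, 1.01, 1.63. C5-N4 ties the iminium nitrogen to the carbon that bears the hydroxyl group, and C9-C3 is the bond common to both rings, from the amino-bearing carbon to the ring carbon next to nitrogen; in the calculation, at the transition state C5-N4, which breaks, has gone through 53% of its change in bond order, the most among the bonds that form or break, and C9-C3, which breaks, through 8%, the least. Over the bonds that form or break (C9-C3 and C5-N4), and not over those that only change their order, the synchronicity at the transition state comes to 0.26; at 1 all of them would have gone through the same share of their change in bond order.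

Atom by atom, the IAO charge, at B3LYP-D3(BJ)/def2-SVP, in e at the reactant end of the path, the transition state, the product end: C8 -0.43, -0.46, -0.13; C3 -0.05, 0.00, -0.04; C9 0.11, 0.09, 0.07; C5 0.15, 0.19, -0.02; N4 -0.01, -0.17, -0.24. N4 is the ring nitrogen, drawn with a positive formal charge in the reactant and as a neutral imine nitrogen in the product, with the methylene group on it throughout; among the labelled atoms N4 has become more negative by 0.16 e on the way to the transition state, more than any other. Summed without regard to sign, the charge on the labelled atoms is larger at the transition state than at either end of the path. Of the whole shift in charge on the labelled atoms the larger part lies after the transition state.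

For the opening of both rings at C5-N4 and C9-C3 in the same step, the computed path has a barrier of 16.8 kcal/mol in electronic energy above the minimum at the reactant end of the path at ωB97M-V/def2-TZVP//B3LYP-D3(BJ)/def2-SVP in the gas phase.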